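Which bonds form and break in this step, `[Au+:1]<-1(<-[C:3](C)#[C:5]1c1c(c(c(N)nc1N)C(c1c(F)cccc1F)=O)[O:4]CCCC)<-[P:2](C(C)(C)C)(C(C)(C)C)c1c(cccc1)-c1ccccc1>>[Au:1]([c:5]1c2c(c(C(=O)c3c(cccc3F)F)c(N)nc2N)[o+:4](CCCC)[c:3]1C)<-[P:2](c1ccccc1-c1ccccc1)(C(C)(C)C)C(C)(C)C`? By the drawing, C3-O4 forms, and Au1-C3 breaks. What happens here is the closure of a five-membered ring by a neighbouring heteroatom on a gold-bound alkyne. At the start Au1 holds a biphenylyl di-tert-butylphosphine. Au1 also holds the alkyne side-on through C3 and C5; C3 carries a methyl group, and C5 sits on a pyridine ring with two amino groups and a difluorobenzoyl group. The neural network potential OrbMol v2 provided energies and structures. The system holds a single positive charge in all, and no counterion was included. This is a single step of the cycle, from a complex taken as formed. O4 carries a butyl chain and joins the pyridine ring on the carbon next to the one that bears C5.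

The forecaster was given the drawing, the kind of step, the method and a note on the starting form, and no number. The forecaster took the phosphine as a ligand that kept gold two-coordinate and made Au1 a moderately strong activator, with the pendant aryl ring adding bulk and changing little along the path. The alkyne was pictured as already slipped toward C5, leaving C3, with its methyl group, as the electrophilic site. It judged O4 a poor nucleophile, a fully alkylated ether oxygen whose lone pair was shared with the ring and drained further by the nearby acyl group. It reasoned that the linear alkyne also had to bend toward O4, and it took these points together as arguing for a real but moderate barrier. Positive charge on an oxonium oxygen seemed costly, yet the new furan-like ring, the two amino groups and a strong gold-vinyl bond at C5 seemed to pay for that and for the lost alkyne pi bond, leaving the step roughly thermoneutral and a touch downhill. With a weak nucleophile and such an even balance, the forecaster placed the saddle point central to slightly late.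

What does the calculation find for the new bond? C3-O4 is 1.89 Å at the top of the barrier and 1.53 Å in the final form. The forecast of 2.02 Å for C3-O4 in the transition state came out 0.13 Å too long. And for the bond that breaks? Au1-C3 is 2.27 Å in the starting form, 2.88 Å at the top of the barrier and 3.01 Å in the final form. For Au1-C3 at the transition state the forecast stood at 2.70 Å, 0.18 Å too short. Where does gold go? In the starting form Au1-C5 is 2.33 Å, at the top of the barrier 2.10 Å, in the final form 2.07 Å. The guess of a complex already slipped toward C5 did not hold: in the starting form gold sits slightly nearer C3. What of the alkyne itself? C5-C3 reads 1.29 Å at the top of the barrier, against 1.23 Å in the starting form and 1.33 Å in the final form. The angle Au1-C5-C3 goes from 72° through 115° at the top of the barrier to 124°. Does the phosphine let go? Au1-P2 is 2.33 Å in the starting form, 2.34 Å at the top of the barrier and 2.34 Å in the final form. The angle P2-Au1-C5 is 178° both at the top of the barrier and in the final form.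

OrbMol v2 approximates ωB97M-V/def2-TZVPD; a small network taught at this level on like steps corrected its electronic energies. Zero-point energy is left out of the electronic energies. How high is the top, then? The zero is the starting minimum, in gas-phase electronic energy. You climb to a saddle point 21.9 kcal/mol above the start. The barrier comes from a single initial conformer. The guess for the barrier, 14.0 kcal/mol, proved 7.9 kcal/mol too low. Counted from the start, the final form is 18.4 kcal/mol higher. The final form has an activation barrier of 3.5 kcal/mol for the way back. The guess of -2.0 kcal/mol for end minus start came out 20.4 kcal/mol too low.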